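Take the forecaster's first look at these structures, and look with it: `[c:1]1(nc(CCCC)n(Cc2cc(ccc2)-c2[nH]nnn2)c1Cc1nnn[nH]1)[Cl:7].[NH2:6]CCC>>[NH2+:6](CCC)[c:1]1c(Cc2[nH]nnn2)n(c(n1)CCCC)Cc1cc(ccc1)-c1nnn[nH]1.[Cl-:7]`. The step is an attack of a neutral amine at a heteroaryl carbon that bears chlorine. What struck the forecaster first? It thought of charge. The forecaster reasoned that two neutral partners had to create a full separation of charge, with no base present to remove a proton. It judged that costly in the gas phase.

You can read the bonds off the drawing: C1-N6 forms and C1-Cl7 breaks. The forecaster thought the ring would be a poor electrophile, with the butyl group and the alkylated ring nitrogen pushing density into it. Its only real help should be the adjacent ring nitrogen.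

How high should that make the barrier? The forecaster reasoned that the acidic ring hydrogen of the neighbouring tetrazolylmethyl group could swing towards the departing chlorine. That contact should ease the barrier somewhat. It thought the charge separation would still weigh heavily.

And the bonds at the saddle point? The forecaster reasoned that N6 had to be substantially bonded to C1 before the ring could expel the chloride. It expected a short C1-N6. It expected C1-Cl7 to be clearly stretched from its normal length. The forecaster argued that contacts with the leaving chlorine would support the charge separation.

Now for the calculation. What is the barrier? The neural network potential OrbMol v2 produced both geometries and energies. The zero is the partners' complex, in gas-phase free energy (low modes treated after Grimme, at 298 K and 1 atm). For this step the computation shows a 41.2 kcal/mol barrier. The blind guess of 40.0 kcal/mol for the barrier proved 1.2 kcal/mol too low. For the step as a whole you then have a reaction energy that comes to -18.2 kcal/mol from one end of the path to the other, the products lying together as an ion pair. A single conformer and arrangement of the partners was followed, and a lower one is not ruled out.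

Turn to the saddle point, beginning with the new bond. GFN2-xTB yielded charges and Wiberg bond orders. In the product you find a C1-N6 separation of 1.44 Å at the product end of the path; at the transition state you find C1-N6 at 1.85 Å in the transition state. The forecast of 1.65 Å for C1-N6 ended up 0.20 Å too short. The same picture carries a bond order of 0.45 for C1-N6.

Turn to the other bond, C1-Cl7. The reactant has a C1-Cl7 length of 1.72 Å at the reactant end. At the transition state you read a bond order of 0.71 for C1-Cl7 at the saddle, and beside it stands a C1-Cl7 distance of 1.97 Å at the transition state. The guess of 2.30 Å for C1-Cl7 proved 0.33 Å too long. The potential was trained to match ωB97M-V with def2-TZVPD. The energy of the saddle point was lowered by three tenths of a kcal/mol, a correction fitted to DFT on steps of this kind.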